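As drawn, the two partners are `CC(=O)[C:7]#[N+:4][O-:6]` and `C/[CH:2]=[CH:5]/C(F)(F)F`. In the three-atom unit C7, N4, O6, an acetyl group sits on C7, N4 carries the formal positive charge and the terminal O6 the negative one. In the alkene, C2 bears a methyl group and C5 a trifluoromethyl group, placed trans across the double bond. The product `CC(=O)[C:7]1=[N:4][O:6][C@H:2](C)[C@H:5]1C(F)(F)F` contains a five-membered ring. Two bonds form: C7-C5 closes between the acetyl-bearing carbon and the trifluoromethyl-bearing carbon, and O6-C2 closes between the oxygen and the methyl-bearing carbon. C5-C2 drops to a single bond, and the triple bond drawn between C7 and N4 is drawn double in the product. At the transition state the reacting atoms form a ring of five atoms.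

How high is the barrier of this saddle point, and how does the answer depend on the kind of energy in which it is quoted? A convention is needed before any value is given: unless something else is named, an energy here is an electronic energy at ωB97M-V/def2-TZVP on geometries from B3LYP-D3(BJ)/def2-SVP in the gas phase, and a barrier is counted from the separated molecules. In that convention the calculation gives a barrier in electronic energy above the separated molecules at ωB97M-V/def2-TZVP//B3LYP-D3(BJ)/def2-SVP in the gas phase that comes to 10.2 kcal/mol.

What does the vibrational ground state contribute? With it included, the optimised structures yield a barrier in electronic energy with zero-point energy above the separated molecules at ωB97M-V/def2-TZVP//B3LYP-D3(BJ)/def2-SVP in the gas phase that comes to 10.7 kcal/mol. Next in the sequence of energy kinds, going from electronic energy to enthalpy at B3LYP-D3(BJ)/def2-SVP in the gas phase moves the barrier, counted from the separated molecules, by 0.1 kcal/mol, which counts as about the same.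

The free energy is the next kind to ask about for a step that joins two molecules into one. According to the computed frequencies, going from electronic energy to free energy (harmonic, 1 atm) at B3LYP-D3(BJ)/def2-SVP in the gas phase raises the barrier, counted from the separated molecules, by 13.4 kcal/mol. The same saddle point is then quoted with a barrier in free energy (harmonic, 1 atm) above the separated molecules at ωB97M-V/def2-TZVP//B3LYP-D3(BJ)/def2-SVP in the gas phase that comes to 23.7 kcal/mol.

How are the softest vibrations handled? When they are treated separately, the computed value is a barrier in free energy (low modes after Grimme, 1 atm) above the separated molecules at ωB97M-V/def2-TZVP//B3LYP-D3(BJ)/def2-SVP in the gas phase that comes to 24.5 kcal/mol.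

There remains the reference concentration. The standard state of a free energy in a liquid phase refers every dissolved species to unit molar concentration, whereas the gas convention refers each species to unit pressure. On the molar basis, the harmonic treatment leads to a barrier in free energy (harmonic, 1 M) above the separated molecules at ωB97M-V/def2-TZVP//B3LYP-D3(BJ)/def2-SVP in the gas phase that comes to 21.8 kcal/mol. For the separate treatment of the soft modes, the calculation arrives at a barrier in free energy (low modes after Grimme, 1 M) above the separated molecules at ωB97M-V/def2-TZVP//B3LYP-D3(BJ)/def2-SVP in the gas phase that comes to 22.6 kcal/mol.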